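A: In `Cc1n(c(=O)[nH]n1)/N=C/c1c[c:4]c(OC[CH:2]=[CH2:5])c(O)c1>>C1[C@@H:2]([CH2:5])[c:4]2c(O1)c(O)cc(/C=N/n1c(C)n[nH]c1=O)c2`, the aryl carbon C4 bears the unpaired electron, and the ring carbon next to it carries the allyl ether oxygen. C2 is the inner alkene carbon of that allyl group, and C5 is its methylene end.

B: Which bonds change?

A: C2-C4 forms. C5-C2 becomes a single bond, and C5 bears the unpaired electron in the product.

A: The drawing shows a five-membered ring closure by an aryl radical onto an allyl group.

B: What would one expect from the structures?

A: The forecaster reasoned that aryl radicals are very reactive. It reasoned that the orbital holding the unpaired electron gains nothing from the aromatic system. The transition state should be early, with a long forming bond and a slightly disturbed alkene.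

B: And the barrier?

A: The forecaster expected it to come mostly from bending the allyl chain and from lost rotational freedom. It thought any intrinsic electronic cost should count for much less.

B: And the forming bond?

A: The forecaster expected the ring constraint to pull it slightly tighter than in an intermolecular aryl addition.

B: What does the saddle point look like?

A: The computed structure has a C2-C4 separation of 2.30 Å at the transition state, with a C5-C2 separation of 1.35 Å in the transition structure. The guess of 2.30 Å for C2-C4 came out right to the printed digit.

B: And the bonds in the neighbouring minima?

A: The computed minima show C5-C2 of length 1.32 Å at the start of the path and C5-C2 at 1.48 Å at the path's end. Beside it stands C2-C4 at 1.52 Å at the product end of the path.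

B: Now the energies.

A: Values are gas-phase electronic energy, counted from the reactant-side minimum. OrbMol v2 (a neural network potential) yielded energies and coordinates.

B: What is the barrier?

A: The computation shows a barrier that comes to 3.1 kcal/mol. The blind guess of 5.0 kcal/mol for the barrier was 1.9 kcal/mol too high. The barrier rests on a single initial conformer.

B: And the energy of the product?

A: This step has a -32.5 kcal/mol reaction energy between the two end minima. The potential approximates ωB97M-V in def2-TZVPD.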